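In `CC(=O)c1ccc[c:6]([O:7]/[C:8](C)=[N:5]/C)c1>>CC(=O)c1ccc[c:6]([N:5](C)[C:8](C)=[O:7])c1`, the bond to be made is C6-N5 and the bond to be broken is C6-O7. The step drawn here, read from left to right, is a Chapman rearrangement. The reactant is an aryl imidate. Its benzene ring of six carbons carries two substituents in a meta relationship: an acetyl group on one ring carbon and the oxygen O7 on C6. O7 links the ring to C8 and has two single bonds, one to C6 and one to C8. C8 bears a methyl group, its single bond to O7 and a double bond to N5. N5 bears a methyl group besides that double bond, and it has no bond to the ring. Reactant and product are isomers, and neither carries a formal charge on any atom. Four bonds among the atoms C6, O7, C8 and N5 change in this step. C6-N5 forms, and C6-O7 breaks. O7-C8 rises to a double bond, and C8-N5 drops to a single bond. The acetyl group, both methyl groups and the other ring carbons have no bond change as drawn. The product is a tertiary amide. N5 now bears the ring carbon C6, its methyl group and the carbonyl carbon C8, while C8 bears the carbonyl oxygen O7 and its methyl group. Barriers from the reactant at its lowest located minimum, in electronic energy, in the gas phase, on geometries optimised at B3LYP-D3(BJ)/def2-SVP. At B3LYP/def2-SVP this step's barrier is 40.6 kcal/mol, at B3LYP-D3(BJ)/def2-SVP 40.7 kcal/mol: a move by +0.1 kcal/mol. That move has a median of -0.3 kcal/mol in its class (102 steps computed alike) and runs from -1.2 kcal/mol to +0.2 kcal/mol in eight of ten: this step lies inside that span. A small median move, -0.3 kcal/mol: on a next step of this class computed alike allow for 0.9 kcal/mol around the barrier at B3LYP/def2-SVP with the median added: so near the sum came to the barrier at B3LYP-D3(BJ)/def2-SVP in eight of ten or more of these steps. For this step the sum is 40.3 kcal/mol and the barrier at B3LYP-D3(BJ)/def2-SVP 40.7 kcal/mol: 0.4 kcal/mol apart, within the allowance.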